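`C[C@@H:4]1[CH:3]=[C:1](c2ccccc2)[O:9]1`

Study note on a small ring with two substituents. The ring carbon C1 carries a phenyl group, and the ring carbon C4 carries a methyl group and one hydrogen. C3, the ring carbon joined to both of these, carries one hydrogen. O9 carries no substituent. C4 is a stereocentre as drawn.

With labels, the step is `C[C@@H:4]1[CH:3]=[C:1](c2ccccc2)[O:9]1>>C/[CH:4]=[CH:3]/[C:1](c1ccccc1)=[O:9]`.

The step drawn here, read from left to right, is a four-electron ring opening of a 2H-oxete.

The ring in `C[C@@H:4]1[CH:3]=[C:1](c2ccccc2)[O:9]1` has four members, and going round it they are O9, C1, C3 and C4. It holds one double bond, C1-C3. O9 is bonded to two carbons: C1, which belongs to that double bond, and C4, which is saturated. C1 bears no hydrogen; its three neighbours are O9, C3 and the first carbon of the phenyl ring. The phenyl ring is therefore attached directly to the double bond. Neither the phenyl group nor the methyl group carries a label in the reaction, and no bond to either of them changes. Both sides are neutral, with no formal charges, and they are isomers of each other.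

Four bonds change, all of them inside the ring. O9-C4 breaks, and it is the one bond that breaks. No new connection between atoms forms: C4, C3, C1 and O9 stay linked as a chain. O9-C1 rises to a double bond. C3-C4 rises to a double bond. C1-C3 drops to a single bond.

What is new in `C/[CH:4]=[CH:3]/[C:1](=[O:9])c1ccccc1` is an open chain with a ketone at C1 and an alkene between C3 and C4. The methyl group and the benzoyl group stand trans across that alkene as drawn, and the product has no stereocentre.

Both barriers are electronic energies in the gas phase, counted from the reactant at its lowest located minimum, on geometries from B3LYP-D3(BJ)/def2-SVP.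

At B3LYP/def2-SVP this step's barrier is 23.5 kcal/mol, at B3LYP-D3(BJ)/def2-SVP 23.0 kcal/mol: a move by -0.5 kcal/mol.

Its class, 206 steps computed alike, has a median of -0.5 kcal/mol for that change, with eight of ten from -0.9 kcal/mol to 0.0 kcal/mol: this step lies inside that span.

Between B3LYP/def2-SVP and B3LYP-D3(BJ)/def2-SVP the class's median move is small, -0.5 kcal/mol: on a next step of this class computed alike it is the allowance that counts: 0.5 kcal/mol around the barrier at B3LYP/def2-SVP with the median added, as in eight of ten or more of these steps.

Held against this step: the sum, 23.0 kcal/mol, lies 0.0 kcal/mol from the barrier at B3LYP-D3(BJ)/def2-SVP, 23.0 kcal/mol: inside the allowance.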